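`C[B:7](C)[O:6][CH:2]=[CH2:9].FC(F)(F)[CH:1]=[O:8]`

Two bonds have to be made, C9-C1 and B7-O8, and one has to be broken, O6-B7, in this step: `C[B:7](C)[O:6][CH:2]=[CH2:9].FC(F)(F)[CH:1]=[O:8]>>C[B:7](C)[O:8][C@@H:1](C(F)(F)F)[CH2:9][CH:2]=[O:6]`. As drawn, from left to right, this step is an aldol addition of a boron enolate to an aldehyde over a ring of six in which boron passes from the enolate's oxygen to the aldehyde's. The enolate, `[CH2:9]=[CH:2][O:6][B:7](C)C`, is a vinyl group on oxygen: C9 is a methylene end, double-bonded to C2, and C2 carries one hydrogen and O6. O6 is joined to B7, which bears two methyl groups. The aldehyde, `[O:8]=[CH:1]C(F)(F)F`, is trifluoroacetaldehyde: C1 carries one hydrogen and the trifluoromethyl group and is double-bonded to O8. The product side is one open-chain molecule, `C[B:7](C)[O:8][C@H:1]([CH2:9][CH:2]=[O:6])C(F)(F)F`. The C9-C2 bond drops to a single bond, and C9 is a methylene link between C1 and C2. The C2-O6 bond rises to a double bond, and that end of the chain is an aldehyde group. The O8-C1 bond drops to a single bond, and O8 bridges C1 and B7. C1 has four different groups on it, namely hydrogen, the trifluoromethyl group, O8 and C9, and it is a stereocentre, drawn as a single mirror form. The two levels differ in how the energy is computed, not in the structures: the geometries are those of B3LYP-D3(BJ)/def2-SVP; a reaction energy is the difference between the separate, relaxed molecules of the two sides; electronic energies in the gas phase are used throughout. This step's reaction energy is -36.4 kcal/mol at M06-2X/def2-TZVP and -36.8 kcal/mol at ωB97M-V/def2-TZVP: the reaction energy shifts by -0.4 kcal/mol. For this class (70 counted steps), the median shift is -0.8 kcal/mol, with eight of ten between -1.3 kcal/mol and -0.2 kcal/mol; this step, not one of those counted, lies inside that span. For a further step in this class, take 0.8 kcal/mol off the value at M06-2X/def2-TZVP, and the result estimates that step's reaction energy at ωB97M-V/def2-TZVP, usually to within 0.6 kcal/mol, as far as that span reaches from the median; it is the shift's spread that the margin measures: how near either level comes to the true value is another matter; a margin of more than half the median (0.6 kcal/mol on 0.8 kcal/mol) leaves the sign of the shift settled in eight cases of ten and its size open between -1.3 kcal/mol and -0.2 kcal/mol: what carries over is which way, not how far. Applied to this step, the rule turns -36.4 kcal/mol into -37.2 kcal/mol (less 0.8 kcal/mol); the value computed at ωB97M-V/def2-TZVP is -36.8 kcal/mol, 0.4 kcal/mol away, inside the margin; taken over unchanged, the value at M06-2X/def2-TZVP would lie just as far, 0.4 kcal/mol, from the one at ωB97M-V/def2-TZVP.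

How often such an estimate holds was counted on some computed cases of the class; for further cases it may hold less often.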